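In `C[C:10]([CH3:8])=[C:4](C)[CH-:1][N+:3]#[C:2]c1ccncc1>>C[C:10](=[CH2:8])/[C:4](C)=[CH:1]\[N:3]=[CH:2]\c1ccncc1`, H8-C2 has to be made and H8-C8 has to be broken.

As drawn, from left to right, this step is a [1,6] shift of hydrogen from a methyl group, cis to the dipole on the far carbon of the vinyl group, to the nitrile carbon of a C-vinyl nitrile ylide, giving a 2-azatriene.

What does the reactant carry at the reacting atoms? C2 is triply bonded to N3 and bears a pyridine ring, through the ring carbon opposite the ring nitrogen. N3 has a formal positive charge. C1 has a formal negative charge and one hydrogen, and it links N3 to C4. C4 bears a methyl group and is double-bonded to C10, which bears two methyl groups. One of these is C8, the carbon that holds H8.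

Which bonds of the chain change as drawn? C8-C10 rises to a double bond, C10-C4 drops to a single bond, and C4-C1 rises to a double bond.

What is new in `[CH2:8]=[C:10](C)/[C:4](C)=[CH:1]\[N:3]=[CH:2]\c1ccncc1`? It carries no formal charges, C8 is a methylene end, and C2 bears the former H8 and the pyridine ring, with a double bond to N3.

Barriers from the reactant at its lowest located minimum, in electronic energy, in the gas phase, on geometries optimised at B3LYP-D3(BJ)/def2-SVP.

13.7 kcal/mol at B3LYP/def2-SVP, 11.7 kcal/mol at B3LYP-D3(BJ)/def2-SVP: this step's barrier moves by -2.0 kcal/mol between the two. That move has a median of -1.9 kcal/mol in its class (166 steps computed alike) and runs from -3.2 kcal/mol to -0.7 kcal/mol in eight of ten: this step lies inside that span. What carries over to a next step computed alike is the barrier at B3LYP/def2-SVP plus the class's median, with an allowance of 1.3 kcal/mol, as an estimate of the barrier at B3LYP-D3(BJ)/def2-SVP: among the steps counted the allowance covered eight of ten or more. Left as they are, this step's two barriers are 2.0 kcal/mol apart; the sum with the median is 11.8 kcal/mol, 0.1 kcal/mol the distance left: within the allowance. The 166 steps counted include this step.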